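`COC[N:2]=[N+:6]=[N-:3].CS(=O)(=O)/[CH:1]=[CH:7]/C`

The ring to keep in view has five atoms, N2, N6 and N3 of the azide and C1 and C7 of the alkene, in `COC[N:2]=[N+:6]=[N-:3].CS(=O)(=O)/[CH:1]=[CH:7]/C>>COC[N:2]1[N:6]=[N:3][C@H:1](S(C)(=O)=O)[C@H:7]1C`. N2 carries the methoxymethyl group and N3 is the terminal nitrogen. On the other partner, C1 carries the methylsulfonyl group and C7 the methyl group. Reading across the arrow, two bonds form: N2-C7 and N3-C1 are the new bonds. C7-C1 drops to a single bond, and so does N2-N6.

As drawn, from left to right, this step is a 1,3-dipolar cycloaddition of an azide to an alkene.

The drawing stops there. What it leaves open: how high is the saddle point between the two ends? From which starting point is that height counted? And how far does the number move from one level to another on the very same structures?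

First the convention: unless something else is named, an energy here is an electronic energy at ωB97M-V/def2-TZVP on geometries from B3LYP-D3(BJ)/def2-SVP in the gas phase and a barrier is counted from the separated molecules. For azide and alkene, the calculation gives a 16.1 kcal/mol barrier above the separated molecules, in electronic energy at ωB97M-V/def2-TZVP//B3LYP-D3(BJ)/def2-SVP in the gas phase. That count starts from the two molecules apart. The minimum at the reactant end of the path is a starting point of its own, the complex of the two partners. From that complex, the way to this saddle point is a 22.8 kcal/mol barrier above the complex of the two partners, in electronic energy at ωB97M-V/def2-TZVP//B3LYP-D3(BJ)/def2-SVP in the gas phase.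

The two zeros can be compared at the level of the geometries too. Counted from the complex of the two partners the barrier in electronic energy at B3LYP-D3(BJ)/def2-SVP in the gas phase is 10.7 kcal/mol higher than counted from the separated molecules. Keep basis-set superposition in mind: with a double-zeta basis, partners that sit close use each other's basis functions, so the complex and the saddle point both come out a few kcal/mol too low relative to the separated molecules.

Next question: what do other levels make of the same structures? Level after level on the same structures (the saddle point and the minima on both sides, from B3LYP-D3(BJ)/def2-SVP), the barrier in electronic energy above the separated molecules in the gas phase reads 7.6 kcal/mol at B3LYP-D3(BJ)/def2-SVP, 7.8 kcal/mol at PBE0-D3(BJ)/def2-SVP, 14.5 kcal/mol at ωB97X-D/6-311+G(d,p), 12.2 kcal/mol at ωB97X-D/def2-SVP and 16.1 kcal/mol at ωB97M-V/def2-TZVP. Now each one against the level of the geometries. Set against B3LYP-D3(BJ)/def2-SVP, PBE0-D3(BJ)/def2-SVP//B3LYP-D3(BJ)/def2-SVP moves the barrier, counted from the separated molecules, by 0.2 kcal/mol: the two values count as about the same; both barriers are in electronic energy in the gas phase. For the second comparison, set against B3LYP-D3(BJ)/def2-SVP, ωB97X-D/def2-SVP//B3LYP-D3(BJ)/def2-SVP raises the barrier, counted from the separated molecules, by 4.6 kcal/mol; both barriers are in electronic energy in the gas phase. For the third, set against B3LYP-D3(BJ)/def2-SVP, ωB97X-D/6-311+G(d,p)//B3LYP-D3(BJ)/def2-SVP raises the barrier, counted from the separated molecules, by 6.9 kcal/mol; both barriers are in electronic energy in the gas phase.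

Where does the step lead? To the ring `COCN1N=N[C@H](S(C)(=O)=O)[C@H]1C`. The step shows a reaction energy of -22.1 kcal/mol between the minima at the two ends of the path, in electronic energy at B3LYP-D3(BJ)/def2-SVP in the gas phase. It also shows a reaction energy of -24.9 kcal/mol between the minima at the two ends of the path, in electronic energy at ωB97M-V/def2-TZVP//B3LYP-D3(BJ)/def2-SVP in the gas phase.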